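Look first at what hangs on the atoms that react. The azide `COC[N:1]=[N+:9]=[N-:6]` carries a methoxymethyl group on N1: a methylene carbon sits right on that nitrogen, and the ether oxygen stands one atom out from it. N9 is the middle nitrogen of the azide and has no group on it, and N6 at the other end has none either. The alkyne `C[C:7]#[C:2]c1ccoc1` has a different group on each of its two carbons. C7 carries a methyl group, while C2 carries a furan ring, joined through a ring carbon that is not bonded to the ring oxygen.

Drawn out, the step is `COC[N:1]=[N+:9]=[N-:6].C[C:7]#[C:2]c1ccoc1>>COC[n:1]1[n:9][n:6][c:2](-c2ccoc2)[c:7]1C`.

The step drawn here, read from left to right, is a 1,3-dipolar cycloaddition of an azide to an alkyne.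

Two bonds form: N1-C7 and N6-C2. The product `COC[n:1]1[n:9][n:6][c:2](-c2ccoc2)[c:7]1C` holds a five-membered ring of three nitrogen atoms and two carbon atoms. In that product the methoxymethyl group on N1 and the methyl group on C7 stand on neighbouring ring atoms, and the furan ring on C2 stands next to N6. N9 sits between N1 and N6 on both sides of the arrow. C7-C2 is drawn as a triple bond in the alkyne and belongs to the new ring in the product.

Those are the facts of the drawing; the energy along the path needs a calculation. What follows is electronic energy at B3LYP-D3(BJ)/def2-SVP in the gas phase, with each barrier counted from the complex of the two partners, wherever nothing else is named. How high is the climb to the transition state? The calculation gives a barrier of 22.7 kcal/mol in electronic energy above the complex of the two partners at B3LYP-D3(BJ)/def2-SVP in the gas phase. Beside that stands a barrier of 26.0 kcal/mol in electronic energy above the complex of the two partners at ωB97M-V/def2-TZVP//B3LYP-D3(BJ)/def2-SVP in the gas phase.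

Next comes the place of the top on the path. The bond orders are of Wiberg's kind, in the IAO basis. Where does the transition state lie? The transition state comes at 30% of the stretch of the path in which the bonds change. How far have the forming bonds come at that point? At the transition state the two forming bonds stand, on average, at 22% of their change in bond order; under 40% counts as early and over 60% as late, so it is early; the per cent of the stretch measures something else, the place on the way.

Now follow the atoms along the path, and watch N1 against C7 and N6 against C2. The point at 51% of the stretch of the path in which the bonds change has an electronic energy at B3LYP-D3(BJ)/def2-SVP in the gas phase of 15.7 kcal/mol above the complex of the two partners, with 1.99 Å for N1-C7 (bond order 0.54), 1.93 Å for N6-C2 (0.61). Keep to the same atoms: C2, the carbon with the furan ring, and N1, the nitrogen with the methoxymethyl group. The point at 97% of that stretch has an energy of -42.6 kcal/mol, with 1.47 Å for N1-C7 (bond order 1.13), 1.42 Å for N6-C2 (1.21).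

From the point at 97% of that stretch the energy has 19.3 kcal/mol yet to fall to the minimum at the product end of the path. The whole step carries a reaction energy of -61.9 kcal/mol in electronic energy between the minima at the two ends of the path at B3LYP-D3(BJ)/def2-SVP in the gas phase.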